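Question: in the step `COC(=O)[C:11]1=[CH:5][C@H:8]2[C:3](=O)[O:1][C@@H:4]1[CH:2]=[C:9]2C(F)F>>COC(=O)[c:11]1[cH:5][cH:8][c:9](C(F)F)[cH:2][cH:4]1.O=[C:3]=[O:1]`, what sits at the reacting atoms, which bonds are gone on the product side, and what is new there?

As drawn, from left to right, this step is a retro-Diels-Alder loss of carbon dioxide from the bicyclic adduct of a 2-pyrone and an alkyne.

C8 and C4 are the two bridgehead carbons of the reactant, and each carries one hydrogen. C8 is bonded to the lactone carbonyl carbon C3, and C4 is bonded to the lactone ring oxygen O1. Next to C8 stands C9, which bears the difluoromethyl group and is double-bonded to C2, and C2 is bonded to C4. Next to C4 stands C11, which bears the methyl ester group and is double-bonded to C5, and C5 is bonded to C8. The all-carbon ring of the reactant has six members and two drawn double bonds.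

The product side holds two separate molecules. C8-C3 breaks and C4-O1 breaks, and no bond joins two atoms that stand apart in the reactant. C3 and O1 leave with the carbonyl oxygen as carbon dioxide, and O1-C3 rises to a double bond. The six carbons of the ring remain as a benzene ring, the ring of a methyl benzoate that has its ester group on C11 and its difluoromethyl group on C9, para to each other. C8-C5, C8-C9, C11-C4 and C4-C2 gain double-bond character. C5-C11 and C9-C2 are drawn double in the reactant and are benzene ring bonds in the product.

A reaction energy is the difference between the separate, relaxed molecules of the two sides; both levels are run on one set of geometries, from B3LYP-D3(BJ)/def2-SVP; all energies are electronic energies in the gas phase.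

For this step the calculation gives a reaction energy of -46.4 kcal/mol at M06-2X/def2-TZVP and of -43.4 kcal/mol at ωB97M-V/def2-TZVP; that is a shift of +3.0 kcal/mol.

For this class (367 counted steps), the shift has a median of +2.7 kcal/mol, eight of ten from +2.4 kcal/mol to +3.2 kcal/mol; this step is among those counted and lies inside that span.

For a further step of this class, the reaction energy at ωB97M-V/def2-TZVP is estimated as the one at M06-2X/def2-TZVP plus 2.7 kcal/mol, with a margin of 0.5 kcal/mol (how far that span reaches from its median); what the margin covers is the shift's spread among the counted steps, not the error of either level.

This step by the rule: -46.4 kcal/mol plus 2.7 kcal/mol comes to -43.7 kcal/mol, against -43.4 kcal/mol at ωB97M-V/def2-TZVP, a gap of 0.3 kcal/mol, inside the margin.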